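`c1c(ccc(c1)S(c1nc2ccccc2nc1[N:5]1[CH2:3][CH2:4][CH2:6][C@@H:7]([CH2:2]1)[OH:1])(=O)=O)OC`

Start with the rings. You have a quinoxaline, a benzene ring fused to a pyrazine ring, and its pyrazine half carries neighbouring substituents. One is a sulfonyl group leading to a benzene ring with a methoxy group opposite the sulfur; the other is a saturated ring attached through its nitrogen, N5.

`c1c(ccc(c1)S(c1nc2ccccc2nc1[N:5]1[CH2:3][CH2:4][CH2:6][C@@H:7]([CH2:2]1)[OH:1])(=O)=O)OC`

Start and end share this drawing. Which part moves? The step is a piperidine ring leaving its chair. Read the ring round from the labels: its bonds are N5-C2, C2-C7, C7-C6, C6-C4, C4-C3 and C3-N5, and the hydroxyl oxygen O1 hangs on C7. O1 on C7 is equatorial in the starting chair. The source of the structures and energies is a neural network potential, OrbMol v2.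

A forecaster looked at this drawing and the motion alone. The forecaster reasoned that N5 gave its lone pair to the electron-poor quinoxaline carbon and sat nearly flat, which made torsions around it cheap and put the barrier somewhat below that of a plain cyclohexane. The sulfonyl group next door seemed to crowd C2 and C3 in the chair, and the forecaster judged that the twisted form relieved part of that strain and eased the end energy a little. C7 had to pass through eclipsing on the way up, yet the hydroxyl looked like a minor penalty, oxygen being small. In the twisted form O1 might lean toward N5 or the sulfonyl oxygens, though the forecaster doubted that a weak hydrogen contact had good geometry. The forecaster therefore committed to a twist-boat a fair way above the chair, reached over a barrier just under the cyclohexane value.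

What did the calculation find? From the chair the ring passes to a twist-boat. The potential mimics ωB97M-V in def2-TZVPD. Follow the nitrogen first. The total of the bond angles around N5 moves from about 345° through 341° at the top to about 345°. Then follow the whole ring. The total pucker of the ring goes from 0.55 Å in the chair to 0.55 Å at the top and to 0.73 Å in the twist-boat.

What does the step cost? Values are gas-phase electronic energy, measured from the first minimum. The step climbs over a barrier of 9.6 kcal/mol. The barrier belongs to a single starting conformer. The end lies 5.5 kcal/mol above the start. Looking from the twist-boat, you see a barrier of 4.1 kcal/mol for the way back. The inverted chair lies beyond this step and was not calculated.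

How did the forecast fare? The guess for the barrier, 9.5 kcal/mol, came out 0.1 kcal/mol too low. The guess for end minus start, 4.5 kcal/mol, ended up 1.0 kcal/mol too low.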